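`COC(=O)[CH:1]=[N+:9]=[N-:8].FC(F)(F)[C:4]#[N:6]>>COC(=O)[C@@H:1]1[N:9]=[N:8][N:6]=[C:4]1C(F)(F)F`

`[CH2:1]=[N+:9]=[N-:8].FC(F)(F)[C:4]#[N:6]>>FC(F)(F)[C:4]1=[N:6][N:8]=[N:9][CH2:1]1`

Each of the two reactions drawn here, read from left to right, is a 1,3-dipolar cycloaddition of a diazo compound to a cyano group.

Swap one group and you have the other reaction: C1 bears a methoxycarbonyl group in the methoxycarbonyl member and a plain hydrogen at that spot in the hydrogen member. The methoxycarbonyl member starts from methyl diazoacetate, the hydrogen member from diazomethane. Everything else on the drawing is shared. Each diazo compound is a chain of three atoms, C1, N9 and N8, with a formal plus charge on N9 and a formal minus charge on N8. The partner in both is trifluoroacetonitrile: a cyano group, C4 triple-bonded to N6, with a trifluoromethyl group on C4. Two bonds form, C1-C4 and N8-N6, and they close the ring. No bond breaks outright. C1-N9 drops to a single bond, and C4-N6 drops to a double bond. The changed group sits directly on C1, a reacting atom that takes on the new bond to C4. Both products are five-membered rings of C1, N9, N8, N6 and C4, with N9 double-bonded to N8, N6 double-bonded to C4, and the formal charges gone. The trifluoromethyl group stays on C4. In the hydrogen member, C1 ends as a ring carbon with two hydrogens; in the methoxycarbonyl member it holds one hydrogen and the ester and is a stereocentre, drawn as one hand.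

Every barrier below is computed at B3LYP-D3(BJ)/def2-SVP in the gas phase; two barriers that lie 1.0 kcal/mol or less apart count as too close to call; both kinds of energy rest on the geometries computed at B3LYP-D3(BJ)/def2-SVP, and the harmonic frequencies are computed there too; a barrier means, for both members, the height above the separated molecules; 298.15 K and 1 atm, ideal gas, are the conditions of the free energies; the free energy, unlike the electronic energy, counts that two separate molecules give up free motion to reach one saddle point. In electronic energy the barrier is 12.8 kcal/mol for the methoxycarbonyl member and 7.3 kcal/mol for the hydrogen member: the two lie 5.5 kcal/mol apart, and the hydrogen member has the lower barrier. In free energy, the methoxycarbonyl member has a barrier of 26.2 kcal/mol and the hydrogen member one of 19.4 kcal/mol; the hydrogen member's is the lower by 6.8 kcal/mol. The change from electronic energy to free energy moves the methoxycarbonyl member's barrier by +13.4 kcal/mol and the hydrogen member's by +12.1 kcal/mol; taken as the hydrogen member's barrier less the methoxycarbonyl member's, the gap is -5.5 kcal/mol in electronic energy and -6.8 kcal/mol in free energy, a move of 1.3 kcal/mol. Among 32 counted pairs that 31 reactions of the class form, the same change of the kind of energy moves a barrier by 13.7 kcal/mol in the median and a pair's gap by 0.7 kcal/mol, sizes without sign; eight of ten gaps move by 1.2 kcal/mol or less; counted over the 23 pairs whose gap is called in electronic energy: the same order in free energy in 17, the other order in none, too close to call in 6; the count takes in this pair too. Should a further pair of this class come up, the gap in electronic energy carries over to free energy as it is, within 1.2 kcal/mol in eight cases of ten; the barriers themselves move at least twice as far: 13.7 kcal/mol in the median against 0.7 kcal/mol; the 1.2 kcal/mol comes from the spread of the gaps' moves and says nothing of the error of the harmonic treatment. Here the gap moves by 1.3 kcal/mol, which is beyond the allowance of 1.2 kcal/mol; the pair's order holds: the hydrogen member has the lower barrier in electronic energy and in free energy.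

How often such an estimate holds was counted on some computed cases of the class; for further cases it may hold less often.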